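The forecaster could see the drawn structures, the bonds that change, and the level and medium of the calculation. No energy, no length and no bond order lay before it. The step in question is `C=[C:2]1N[C:8](=O)[C:7](C)(C)[CH2:6]1>>C[C:7](C)=[CH2:6].C=[C:2]1N[C:8]1=O`. The reactant `C=[C:2]1[CH2:6][C:7](C)(C)[C:8](=O)N1` is a five-membered ring that holds a nitrogen atom, a carbonyl carbon C8, a carbon C7 with two methyl groups, a methylene carbon C6, and a carbon C2 that bears a methylene group outside the ring. Between reactant and products, C7-C8 breaks and C6-C2 breaks, while C8-C2 forms. The products are the alkene `C=C(C)C` and the three-membered ring `C=C1NC1=O`. The four reacting carbon atoms form a ring of four atoms at the transition state.

The forecaster reasoned that the alkene would be a comfortable product. The small ring, in the forecaster's view, should be a costly one, with a carbonyl group and an outside double bond both held in three atoms. The forecaster concluded that the product side would stand well above the reactant. On that ground it expected a transition state that would look like the products, with both breaking bonds already stretched. The forecaster thought that the two methyl groups on C7 and the methylene group on C2 might help somewhat, but it expected that help to fall short of the cost of the small ring. The forecaster also argued that C8 would have to swing toward C2 across the ring in an awkward alignment. From this it guessed a barrier above those of ordinary fragmentations of the pericyclic kind.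

What does the saddle point look like? The calculation gives 1.62 Å for C8-C2 and 1.81 Å for C7-C8 and 2.33 Å for C6-C2 at the transition state. For the two bonds that break, C6-C2 at the transition state, 2.33 Å, is longer than C7-C8, 1.81 Å. The lengths are supplemented by an electronic measure; charges are IAO charges and bond orders are Wiberg bond orders in the IAO basis, at B3LYP-D3(BJ)/def2-SVP on the data set's geometries. The calculation gives C8-C2 with a bond order of 0.62 at the transition state, C7-C8 with a bond order of 0.51 and C6-C2 with a bond order of 0.15. The bond inside the departing alkene appears as C7-C6 with a bond order of 1.23. As shares of the change between the reactant and the products, C6-C2 has made 85% of its change in bond order, and C7-C8 has made 45% of its change in bond order. For the new bond, C8-C2 has made 65% of its change in bond order. On the two breaking bonds, C6-C2 is further along than C7-C8 at the transition state. Over the whole set, the three forming and breaking bonds have made 65% of their change in bond order on average at the transition state.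

How high does this saddle point stand? A convention is needed here: energies are given in electronic energy at B3LYP-D3/TZVP in the gas phase, unless something else is named, and a barrier is counted from the reactant as the data set optimised it on its own. The energies are the RGD1 data set's own, at B3LYP-D3/TZVP; the set assigned the saddle point to this reaction with a trained classifier and reports no path followed from it at a DFT level; bond orders and charges are ours, at B3LYP-D3(BJ)/def2-SVP on the data set's geometries. The calculation gives a barrier of 125.3 kcal/mol in electronic energy at B3LYP-D3/TZVP in the gas phase (above the reactant as the data set optimised it on its own). For the two sides it gives a reaction energy of 79.5 kcal/mol in electronic energy at B3LYP-D3/TZVP in the gas phase (between the molecules of the two sides, each as the data set optimised it on its own). The back reaction, from the alkene and the three-membered ring, meets a reverse barrier of 45.7 kcal/mol in electronic energy at B3LYP-D3/TZVP in the gas phase (above the separate products, each as the data set optimised it on its own).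

The guesses can now be taken one at a time. On the position of the saddle point: the blind forecast that the transition state would be late holds: the saddle point is late. On the bond between the methylene carbon and C2: the blind forecast of 2.30 Å for C6-C2 at the transition state came out 0.03 Å too short, which counts as a hit. On the bond between the carbon with two methyl groups and the carbonyl carbon: the forecast of 2.20 Å for C7-C8 came out 0.39 Å too long. On the height of the saddle point: the blind forecast of 75.0 kcal/mol for the barrier in electronic energy at B3LYP-D3/TZVP in the gas phase (above the reactant as the data set optimised it on its own) came out 50.3 kcal/mol too low.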